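Notes to self on the hydrogen shift in `C=NNC`, labelled `N([N:1]=[CH2:9])[CH3:4]`. Start with what sits where. N1 is the imine-type nitrogen, doubly bonded to the terminal methylene carbon C9. Next to N1 is an unlabelled nitrogen that carries one hydrogen of its own and the methyl carbon C4. H4 is one of the methyl hydrogens on C4. In the drawn product `[NH+]([NH:1][CH2-:9])=[CH2:4]` the unlabelled nitrogen bears a formal positive charge and a double bond to C4, and C9 bears a formal negative charge.

The bond list is short. C4-H4 breaks. N1-H4 forms. C9-N1 drops to a single bond. The reacting atoms C4, the unlabelled nitrogen, N1 and H4 make a ring of four atoms at the transition state.

What would one say from the structures alone? The forecaster reasoned that a charge-separated product with nothing around it to steady the charges should cost a great deal of energy. It expected the barrier to combine that cost with the price of a four-centre hydrogen transfer. The forecaster argued that such a step should have a transition state close to the product side. The forecaster thought the methyl hydrogen would be hard to remove, and it thought N1 would be a poor acceptor until the double bond had begun to shift toward C4. So the forecaster expected C4-H4 to give way before N1-H4 builds up. The forecaster pictured a single hydrogen crossing a single saddle, so the path should show no intermediate halt.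

Now along the path. Conventions for later: bond orders are Wiberg bond orders in the IAO basis, and what follows is electronic energy at B3LYP-D3(BJ)/def2-SVP in the gas phase wherever nothing else is named, with each barrier counted from the minimum at the reactant end of the path.

Where is H4 between its two partners on the way up? The calculation gives a point to look at: at 23% of the stretch of the path in which the bonds change the electronic energy at B3LYP-D3(BJ)/def2-SVP in the gas phase is 41.3 kcal/mol above the minimum at the reactant end of the path, with N1-H4 at 1.58 Å (bond order 0.14), C4-H4 at 1.30 Å (0.79).

Next question: where does the top of the path lie? Here the transition state lies at 67% of the stretch of the path in which the bonds change. On position, the blind forecast that the transition state would be late holds: judged by how far the bond changes have come, the transition state is late.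

Then the sequence of the two bonds to H4. In the calculation C4-H4 reaches half of its change at 50% of the stretch of the path in which the bonds change, and N1-H4 reaches half of its change at 51% of that stretch. On the sequence: the blind forecast that C4-H4 would change before N1-H4 along the path does not hold: along the path C4-H4 and N1-H4 change together.

Does the path show any break in how the bonds change? On its shape: the forecast that the path would run in one stage holds: along the path the bonds change in one stage.

What does the far end look like, with the former H4 sitting on N1? The calculation shows that at 99% of the stretch of the path in which the bonds change the electronic energy at B3LYP-D3(BJ)/def2-SVP in the gas phase is 67.5 kcal/mol above the minimum at the reactant end of the path, with N1-H4 at 1.04 Å (bond order 0.79), C4-H4 at 2.10 Å (0.07).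

Finally the height of the climb. The calculation gives a barrier of 70.7 kcal/mol in electronic energy above the minimum at the reactant end of the path at B3LYP-D3(BJ)/def2-SVP in the gas phase. With the second functional on the same geometries it gives a barrier of 74.9 kcal/mol in electronic energy above the minimum at the reactant end of the path at ωB97M-V/def2-TZVP//B3LYP-D3(BJ)/def2-SVP in the gas phase. On the height: the blind forecast of 56.0 kcal/mol for the barrier in electronic energy above the minimum at the reactant end of the path at B3LYP-D3(BJ)/def2-SVP in the gas phase came out 14.7 kcal/mol too low.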